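In the reactant `CC[C:4]1=[CH:6][CH2:9]S[CH2:7]1`, a five-membered ring that holds one sulfur atom, C7 and C9 are both bonded to the sulfur, and each bears two hydrogens, one of them named: H7 on C7 and H9 on C9. C7 is also bonded to C4, which carries an ethyl group and is double-bonded to C6. C9 is also bonded to C6, which bears one hydrogen. The reaction as drawn is `CC[C:4]1=[CH:6][CH2:9]S[CH2:7]1>>CC[c:4]1[cH:6][cH:9]s[cH:7]1.[H][H]`. As drawn, from left to right, this step is a loss of dihydrogen from a five-membered ring (a 1,4-elimination across the ring). The products are the thiophene `CC[c:4]1[cH:6][cH:9]s[cH:7]1` and dihydrogen, `[H][H]`. New on the product side is H9-H7, the bond between the two named hydrogens. H9-C9 and C7-H7 are gone, and C7 and C9 each bear one hydrogen. With the product ring written in alternating bonds, C9-C6 rises to a double bond, C4-C7 rises to a double bond, and C6-C4 drops to a single bond. One set of geometries, optimised at B3LYP-D3(BJ)/def2-SVP, serves both levels; each reaction energy is taken between the separate, relaxed molecules of the two sides; all energies are electronic energies in the gas phase. This step's reaction energy is 14.9 kcal/mol at B3LYP/def2-SVP and 16.4 kcal/mol at B3LYP-D3(BJ)/def2-SVP, a shift of +1.5 kcal/mol. Among the 210 steps counted for this class, the median shift is +1.7 kcal/mol and eight of ten fall between +1.4 kcal/mol and +2.1 kcal/mol; this step, one of those counted, lies inside that span. For a further step of this class, the class's rule gives that step's reaction energy at B3LYP-D3(BJ)/def2-SVP as the one at B3LYP/def2-SVP plus 1.7 kcal/mol, give or take 0.4 kcal/mol, as far as that span reaches from the median; such a margin covers the move from one level to the other and says nothing of the error left at the second. On this step: 14.9 kcal/mol plus 1.7 kcal/mol gives 16.6 kcal/mol; the value computed at B3LYP-D3(BJ)/def2-SVP is 16.4 kcal/mol, a gap of 0.2 kcal/mol, inside the margin.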